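`N#CC[N:5]=[N+:6]=[N-:1].Fc1ccc([C:4]#[CH:3])cc1`

As drawn, a cyanomethyl group sits on N5 of the azide, and a fluorophenyl ring sits on C4 of the alkyne, with its fluorine para to that carbon: `N#CC[N:5]=[N+:6]=[N-:1].Fc1ccc([C:4]#[CH:3])cc1>>N#CC[n:5]1[n:6][n:1][c:4](-c2ccc(F)cc2)[cH:3]1`. The step drawn here, read from left to right, is a 1,3-dipolar cycloaddition of an azide to an alkyne.

The azide is a chain of three nitrogen atoms, N5, N6 and N1, linked by double bonds as drawn. N5 is the end attached to carbon: a methylene carbon joins it to the cyano group. N6, in the middle of the chain, carries the formal plus charge. N1, at the open end, carries the formal minus charge and bears no substituent. The alkyne has C3 and C4 joined by a triple bond. C3 is the open end of that bond and bears one hydrogen, and C4 bears the fluorophenyl ring. Each molecule therefore offers two different reacting ends, one with a substituent and one without.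

The step as drawn pairs the substituted end of the azide with the hydrogen-bearing end of the alkyne. N5-C3 forms as one new bond. N1-C4 forms as the other, and it joins the open end of the azide to the carbon that bears the fluorophenyl ring. No atom leaves either molecule, and the cyano group and the fluorine stand unchanged on the two substituents.

What is new in the product is a five-membered ring of N5, N6, N1, C4 and C3, drawn with no formal charges. N5 bears the cyanomethyl group, C4 bears the fluorophenyl ring, and C3, which stands between them in the ring, bears its hydrogen. N6 and N1 bear no substituent.

Both barriers count from the separated molecules, at B3LYP-D3(BJ)/def2-SVP, with geometries and harmonic frequencies of that level, as ideal gases at 298.15 K and 1 atm each; in this class two molecules meet at the saddle point. The Gibbs free energy of activation is the electronic barrier plus the changes in zero-point energy and thermal enthalpy, plus the entropy term, which is minus the temperature times the change in entropy. A correction of +11.7 kcal/mol leads from 14.4 kcal/mol in electronic energy to 26.1 kcal/mol in free energy. The entropy term alone comes to +11.4 kcal/mol: at the saddle point two molecules move as one unit, and free motion has turned into vibration. Over 132 counted reactions of the class: a median of +12.4 kcal/mol, +11.5 kcal/mol to +14.1 kcal/mol for four in five; here it lies inside that range. A margin of 1.7 kcal/mol around the electronic barrier plus 12.4 kcal/mol took in at least four in five of these reactions: keep it for a further reaction. This reaction's own sum, 26.8 kcal/mol, misses the computed 26.1 kcal/mol by 0.7 kcal/mol: inside the margin.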